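`COC(=O)[C:8]#[N+:3][N-:4]C.C[C:5]#[CH:7]`

Two bonds have to be made, C8-C7 and N4-C5, and no bond has to be broken. Three further bonds, N3-N4, C8-N3 and C7-C5, link the same atoms on both sides of the arrow. The first partner is `COC(=O)[C:8]#[N+:3][N-:4]C`. As drawn, C8 carries the ester group and is joined to N3 by a triple bond. N3 bears a formal positive charge and is singly bonded to N4, which bears a formal negative charge and a methyl group. The second partner is `C[C:5]#[CH:7]`, in which a triple bond joins C7, the terminal carbon with its hydrogen, to C5, the carbon with the methyl group. The drawn product is `COC(=O)[c:8]1[n:3][n:4](C)[c:5](C)[cH:7]1`, with a ring of five atoms: C8, N3, N4, C5 and C7. Each partner gives two ring-closing atoms: C8 and N4 are the two ends of the chain through N3, and C7 and C5 are the two ends of the triple bond. C8 is joined to C7 and N4 to C5, so the two methyl groups stand on neighbouring ring atoms. The ester group on C8 and the methyl groups on N4 and C5 stay on the same atoms from the reactants to the product.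

The step drawn here, read from left to right, is a 1,3-dipolar cycloaddition of a nitrile imine to an alkyne.

For the description of the bonds, the bond orders are of Wiberg's kind, in the IAO basis and the charges are IAO charges. Along the step, the orders of N3-N4, C8-N3 and C7-C5 go down. For the energies, the level is B3LYP-D3(BJ)/def2-SVP in the gas phase and the energies are given in electronic energy, unless something else is named; a barrier is counted from the complex of the two partners.

Three questions are open. Where on the path does the transition state lie? How high is the barrier? And do C8-C7 and N4-C5 change together or one after the other?

The position comes from the calculated path: the transition state comes at 17% of the stretch of the path in which the bonds change. Judged by how far the bond changes have come, the transition state is early.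

What there is to look at in this saddle-point structure is the pair of contacts between the two partners, C8 to C7 and N4 to C5. In the calculation, at 17% of the stretch of the path in which the bonds change the electronic energy at B3LYP-D3(BJ)/def2-SVP in the gas phase is 8.8 kcal/mol above the complex of the two partners, with C8-C7 at 2.26 Å (bond order 0.23), N4-C5 at 2.61 Å (0.13).

The height of this saddle point gives the climb as a barrier in electronic energy above the complex of the two partners at B3LYP-D3(BJ)/def2-SVP in the gas phase that comes to 8.8 kcal/mol. Right beside it stands a barrier in electronic energy above the complex of the two partners at ωB97M-V/def2-TZVP//B3LYP-D3(BJ)/def2-SVP in the gas phase that comes to 11.9 kcal/mol.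

The next thing to follow is the sequence of the two new bonds along the path. Here, along the path N4-C5 lags behind C8-C7. In the computed path, C8-C7 is half changed at 38% of the stretch of the path in which the bonds change, and N4-C5 is half changed at 61% of that stretch. As for the overall form of the energy profile, the path runs in one stage.

The same two contacts are the thing to inspect once more, now in a structure toward the close of the stretch. There, at 99% of the stretch of the path in which the bonds change the electronic energy at B3LYP-D3(BJ)/def2-SVP in the gas phase is 91.3 kcal/mol below the complex of the two partners, with C8-C7 at 1.44 Å (bond order 1.25), N4-C5 at 1.50 Å (1.14). At 99% of that stretch the path is not yet at its end: the energy there lies 16.4 kcal/mol above the minimum at the product end of the path. For the step, the calculation gives a reaction energy of -107.7 kcal/mol in electronic energy between the minima at the two ends of the path at B3LYP-D3(BJ)/def2-SVP in the gas phase.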